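In `C[N:7]1[C:9](=O)[CH2:3][C@:5]1(C)c1cc(F)cc(F)c1>>C[N:7]=[C:9]=O.C[C:5](c1cc(F)cc(F)c1)=[CH2:3]` the bonds at stake are C3-C9 and C5-N7, and both break. They are two sides of the four-membered ring of the reactant, which runs through N7, C9, C3 and C5. The other two sides of that ring stay joined: C3-C5 rises to a double bond in the alkene, and N7-C9 rises to a double bond in the isocyanate. The methyl group on N7 stays there, and so do the methyl and difluorophenyl groups on C5.

The step drawn here, read from left to right, is a [2+2] cycloreversion of a beta-lactam to an alkene and an isocyanate.

The saddle point and the minima on both sides were optimised at B3LYP-D3(BJ)/def2-SVP, and every other level named here is a single point on those geometries. Three questions are open. How high is the barrier at each level? What reaction energy does each level give? How far does each barrier stand from the one at the geometry's own level?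

Take the barrier. Unless something else is named, an energy here is an electronic energy at B3LYP-D3(BJ)/def2-SVP in the gas phase and a barrier is counted from the reactant at its lowest located minimum. The step faces a barrier of 47.2 kcal/mol at B3LYP-D3(BJ)/def2-SVP in the gas phase, in electronic energy, above the reactant at its lowest located minimum. Another basis set gives the step a barrier of 43.0 kcal/mol at B3LYP-D3(BJ)/def2-TZVP//B3LYP-D3(BJ)/def2-SVP in the gas phase, in electronic energy, above the reactant at its lowest located minimum. Then come three levels that share one functional and differ in basis set. The first of them gives a barrier of 58.3 kcal/mol at ωB97X-D/def2-SVP//B3LYP-D3(BJ)/def2-SVP in the gas phase, in electronic energy, above the reactant at its lowest located minimum. The second gives a barrier of 53.6 kcal/mol at ωB97X-D/def2-TZVP//B3LYP-D3(BJ)/def2-SVP in the gas phase, in electronic energy, above the reactant at its lowest located minimum. The third gives a barrier of 53.8 kcal/mol at ωB97X-D/6-311+G(d,p)//B3LYP-D3(BJ)/def2-SVP in the gas phase, in electronic energy, above the reactant at its lowest located minimum. One further functional remains, and it gives a barrier of 53.0 kcal/mol at ωB97M-V/def2-TZVP//B3LYP-D3(BJ)/def2-SVP in the gas phase, in electronic energy, above the reactant at its lowest located minimum.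

Now the reaction energies, with the beta-lactam on one side of the equation and the alkene and the isocyanate on the other. The step carries a 17.9 kcal/mol reaction energy at B3LYP-D3(BJ)/def2-SVP in the gas phase, in electronic energy, between the separate, relaxed molecules of the two sides. Another basis set gives an 11.0 kcal/mol reaction energy at B3LYP-D3(BJ)/def2-TZVP//B3LYP-D3(BJ)/def2-SVP in the gas phase, in electronic energy, between the separate, relaxed molecules of the two sides. The three levels that share one functional give a 24.7 kcal/mol reaction energy at ωB97X-D/def2-SVP//B3LYP-D3(BJ)/def2-SVP in the gas phase, in electronic energy, between the separate, relaxed molecules of the two sides, an 18.2 kcal/mol reaction energy at ωB97X-D/def2-TZVP//B3LYP-D3(BJ)/def2-SVP in the gas phase, in electronic energy, between the separate, relaxed molecules of the two sides and a 20.4 kcal/mol reaction energy at ωB97X-D/6-311+G(d,p)//B3LYP-D3(BJ)/def2-SVP in the gas phase, in electronic energy, between the separate, relaxed molecules of the two sides. The remaining level gives an 18.9 kcal/mol reaction energy at ωB97M-V/def2-TZVP//B3LYP-D3(BJ)/def2-SVP in the gas phase, in electronic energy, between the separate, relaxed molecules of the two sides.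

That leaves the third question, the distance of each barrier from the one at the geometry's own level. Begin with the change of basis set: set against B3LYP-D3(BJ)/def2-SVP, B3LYP-D3(BJ)/def2-TZVP//B3LYP-D3(BJ)/def2-SVP lowers the barrier, counted from the reactant at its lowest located minimum, by 4.2 kcal/mol; both barriers are in electronic energy in the gas phase. Then come the three levels that share one functional, and set against B3LYP-D3(BJ)/def2-SVP, ωB97X-D/def2-SVP//B3LYP-D3(BJ)/def2-SVP raises the barrier, counted from the reactant at its lowest located minimum, by 11.1 kcal/mol; both barriers are in electronic energy in the gas phase. For the second of the three, set against B3LYP-D3(BJ)/def2-SVP, ωB97X-D/def2-TZVP//B3LYP-D3(BJ)/def2-SVP raises the barrier, counted from the reactant at its lowest located minimum, by 6.4 kcal/mol; both barriers are in electronic energy in the gas phase. For the third, set against B3LYP-D3(BJ)/def2-SVP, ωB97X-D/6-311+G(d,p)//B3LYP-D3(BJ)/def2-SVP raises the barrier, counted from the reactant at its lowest located minimum, by 6.6 kcal/mol; both barriers are in electronic energy in the gas phase. The remaining functional closes the series, and set against B3LYP-D3(BJ)/def2-SVP, ωB97M-V/def2-TZVP//B3LYP-D3(BJ)/def2-SVP raises the barrier, counted from the reactant at its lowest located minimum, by 5.8 kcal/mol; both barriers are in electronic energy in the gas phase.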